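`Cc1cccc([C:8](C)=[O+:5][BH-:4](C)C)c1`

Reading the drawing: boron B4 carries two methyl groups, one hydrogen, H4, and a bond to O5, and the carbon C8 on the far side of O5 carries a methyl group and a benzene ring: `Cc1cccc([C:8](C)=[O+:5][BH-:4](C)C)c1>>Cc1cccc([C@@H:8](C)[O:5][B:4](C)C)c1`. The step drawn here, read from left to right, is a hydride shift from boron to carbon in the Lewis adduct of a borane and a carbonyl compound.

The benzene ring on C8 has a methyl group of its own, meta to C8, and the ring is the same on both sides of the arrow, with no reacting atom in it. The reactant is a single molecule: a ketone whose oxygen, O5, is bound to a dimethylborane unit. As drawn it has a pair of formal charges, plus on O5 and minus on B4, and the molecule as a whole is neutral. C8 is doubly bonded to O5 and has three neighbours: O5, the methyl carbon and the ring carbon. B4 has four neighbours: O5, H4 and the two methyl carbons. H4 is bonded to B4 and has no bond to C8 in the drawing, and the atoms B4, O5 and C8 make a chain with H4 on its boron end.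

Between the two sides, one bond forms and one breaks. H4-C8 forms. B4-H4 breaks. C8-O5 drops to a single bond. B4-O5 is drawn as a single bond on both sides. The bonds to the methyl groups and the bonds of the benzene ring are the same in both drawings.

In the product, `C[B:4](C)[O:5][C@H:8](C)c1cccc(C)c1`, O5 and B4 are both formally neutral, C8 bears the former H4 and is a stereocentre drawn in one configuration, and B4 bears three groups: its two methyl groups and O5.

In this class one molecule passes through the saddle point; level, geometries and harmonic frequencies: B3LYP-D3(BJ)/def2-SVP, gas phase; both barriers count from the reactant at its lowest located minimum. The energy that vibrations keep at absolute zero, the zero-point energy, differs between starting point and saddle point: that difference is added. The barrier goes from 13.2 kcal/mol in electronic energy to 12.6 kcal/mol with zero-point energy: by -0.6 kcal/mol. In the 177 reactions counted for this class the median correction is -0.9 kcal/mol, four in five from -1.2 kcal/mol to -0.7 kcal/mol. Taking 0.9 kcal/mol off the electronic barrier of each of these reactions gave the one with zero-point energy to within 0.3 kcal/mol in at least four cases in five: the margin to keep. 13.2 kcal/mol less 0.9 kcal/mol leaves 12.3 kcal/mol; computed: 12.6 kcal/mol; the gap, 0.3 kcal/mol, lies inside the margin.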